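Which bonds have to be made and broken in `C[S@@:7]([CH2:1][CH3:9])=[N:2]C(=O)OC1CCC1>>[CH2:9]=[CH2:1].C[S:7][NH:2]C(=O)OC1CCC1`?

The step drawn here, read from left to right, is a syn elimination of a sulfilimine over five centres, the nitrogen taking the beta hydrogen, giving an alkene and a sulfenamide.

H9-N2 forms, H9-C9 breaks and C1-S7 breaks. The hydrogen H9 passes from C9 to N2. In the sulfilimine, S7 is a stereocentre as drawn and carries a methyl group, an ethyl group and N2, with the sulfur-nitrogen bond drawn double. C1 is the methylene carbon of the ethyl group, bonded to S7, and C9 is the terminal carbon of that group, holding H9 and two further hydrogens. Beyond S7, N2 carries a carbonyl carbon, part of a carbamate whose ester oxygen holds a cyclobutyl group, a ring of four carbons. C9-C1 rises to a double bond, and these two carbons leave as ethene, each a methylene end. In the sulfenamide, N2 holds the former H9, S7 and the carbonyl carbon, and the sulfur-nitrogen bond is drawn single. S7 there holds the methyl group and N2. Every species is drawn without formal charges.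

Barriers are heights above the reactant at its lowest located minimum; barriers are told in electronic energy, at B3LYP-D3(BJ)/def2-SVP; every structure stays as optimised in the gas phase; a solvent model changes the energy alone. For this step the calculation gives a barrier of 25.8 kcal/mol in the gas phase and of 27.3 kcal/mol in a conductor-like polarizable continuum model of acetonitrile: a change of +1.5 kcal/mol. Across the 95 steps counted in this class, this change of medium moves the barrier by +3.5 kcal/mol in the median; +1.3 kcal/mol to +4.6 kcal/mol covers eight of ten steps; this step, itself counted, lies within that span. If a further step of this class is in question, the estimate of the barrier in the conductor-like model of acetonitrile is the value in the gas phase plus 3.5 kcal/mol, in most cases within 2.2 kcal/mol, the span's greatest distance from the median; that margin is on the change of medium alone; at 2.2 kcal/mol the margin is over half of the median's 3.5 kcal/mol: the rule says which way the barrier shifts rather than how far. This step's barrier by the rule is 25.8 kcal/mol plus 3.5 kcal/mol, which is 29.3 kcal/mol, and the calculation in the conductor-like model of acetonitrile has 27.3 kcal/mol; the gap, 2.0 kcal/mol, lies inside the margin; with nothing added the gap would be 1.5 kcal/mol: on this step the rule does worse than leaving the barrier as it is.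

How often such an estimate holds was counted on some computed cases of the class; for further cases it may hold less often.

B3LYP-D3(BJ)/def2-SVP puts this step's gas-phase barrier too low: on the same geometries ωB97M-V/def2-TZVP gives 36.0 kcal/mol.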